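I start with the frontier orbitals, and for those I need names: partner A is `Fc1cccc(=[S:3])[nH:4]1`, which bears S3, N4 and H4, and partner B is `[OH2:7]`, which bears H7 and O7. I place the HOMO of partner A at -6.1 eV at B3LYP-D3(BJ)/ma-def2-SVP (with p functions on hydrogen) and the LUMO of partner A at -2.0 eV at B3LYP-D3(BJ)/ma-def2-SVP (with p functions on hydrogen). Beside them I set the HOMO of partner B at -8.8 eV at B3LYP-D3(BJ)/ma-def2-SVP (with p functions on hydrogen) and the LUMO of partner B at 1.2 eV at B3LYP-D3(BJ)/ma-def2-SVP (with p functions on hydrogen). Which of the two gaps is the narrower one? The gap from the HOMO of partner A to the LUMO of partner B at B3LYP-D3(BJ)/ma-def2-SVP (with p functions on hydrogen), 7.3 eV, is larger than the gap from the HOMO of partner B to the LUMO of partner A at B3LYP-D3(BJ)/ma-def2-SVP (with p functions on hydrogen), 6.8 eV. I keep that and turn to the drawn step: `Fc1cccc(=[S:3])[nH:4]1.[OH2:7]>>Fc1cccc([SH:3])[n:4]1.[OH2:7]`. As drawn, from left to right, this step is a tautomerisation by a 1,3-proton shift over one relay molecule.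

Now I read off the bonds. H4-N4 breaks and H4-O7 forms, which hands H4 from N4 to O7. O7-H7 breaks and S3-H7 forms, which hands H7 from O7 to S3. The ring has six atoms. N4 stands between the carbon that bears S3 and the carbon that bears fluorine. Two questions are open. How far has each bond come at the saddle point? Does one hydrogen move ahead of the other?

I begin with the two bonds that must break: H4-N4 measuring 1.04 Å at the reactant end of the path and O7-H7 measuring 0.98 Å. Then I go to the saddle point. The optimised structure has a single imaginary frequency of 712i cm-1. Its four reacting bonds show lengths of 1.05 Å for H4-O7 and 1.73 Å for S3-H7 and 1.58 Å for H4-N4 and 1.16 Å for O7-H7 at the transition state.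

Next, progress. The charges are IAO charges and the bond orders are of Wiberg's kind, in the IAO basis, at B3LYP-D3(BJ)/ma-def2-SVP (with p functions on hydrogen). H4-N4 has made 80% of its change in bond order at the transition state, and H4-O7 has made 78% of its change in bond order. Along the path H4-N4 and H4-O7 change together. For the other hydrogen, S3-H7 has made 40% of its change in bond order at the transition state, and O7-H7 has made 39% of its change in bond order. As for the sequence, along the path S3-H7 lags behind H4-N4. I note one more relation: along the path O7-H7 lags behind H4-O7. Where between the two ends am I? The four forming and breaking bonds have made 59% of their change in bond order on average at the transition state, and the saddle point is central. Along the path the bonds change in one stage.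

Which partner gives electrons? Partner B has given up 0.11 e of charge at the transition state, and partner A has taken up 0.11 e of charge at the transition state.

Now I need energies. Energies are given in electronic energy at ωB97M-V/def2-TZVP//B3LYP-D3(BJ)/ma-def2-SVP (with p functions on hydrogen) in a conductor-like polarizable continuum model of water, unless something else is named, and a barrier is counted from the complex of the two partners; the geometries were optimised in that medium too. What does it cost to bend each partner into shape? For the first I write down 58.5 kcal/mol of electronic energy to distort partner A into its transition-state shape at B3LYP-D3(BJ)/ma-def2-SVP (with p functions on hydrogen) in a conductor-like polarizable continuum model of water. For the second I write down 14.6 kcal/mol of electronic energy to distort partner B into its transition-state shape at B3LYP-D3(BJ)/ma-def2-SVP (with p functions on hydrogen) in a conductor-like polarizable continuum model of water. What comes back once they meet? The calculation has an electronic interaction energy of -67.5 kcal/mol between the two distorted partners at the transition state at B3LYP-D3(BJ)/ma-def2-SVP (with p functions on hydrogen) in a conductor-like polarizable continuum model of water. The 58.5 kcal/mol of electronic energy to distort partner A, the 14.6 kcal/mol of electronic energy to distort partner B and the electronic interaction energy of -67.5 kcal/mol between them add up to the barrier of 5.6 kcal/mol in electronic energy above the separated molecules at B3LYP-D3(BJ)/ma-def2-SVP (with p functions on hydrogen) in a conductor-like polarizable continuum model of water.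

I move on to the height of the step. The calculation gives a barrier of 12.7 kcal/mol at ωB97M-V/def2-TZVP//B3LYP-D3(BJ)/ma-def2-SVP (with p functions on hydrogen) in a conductor-like polarizable continuum model of water, in electronic energy, above the complex of the two partners. Where does the step end? It closes with a 1.1 kcal/mol reaction energy at ωB97M-V/def2-TZVP//B3LYP-D3(BJ)/ma-def2-SVP (with p functions on hydrogen) in a conductor-like polarizable continuum model of water, in electronic energy, between the minima at the two ends of the path.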